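`CC(=O)c1ccc([C@H:5]2[CH:4]=[CH:6][CH2:9][N:2]=[N:1]2)cc1>>CC(=O)c1ccc(/[CH:5]=[CH:4]\[CH:6]=[CH2:9])cc1.[N:2]#[N:1]`

`c1cc([C@@H:5]2[CH:4]=[CH:6][CH2:9][N:2]=[N:1]2)co1>>c1cc(/[CH:5]=[CH:4]\[CH:6]=[CH2:9])co1.[N:1]#[N:2]`

One class holds both reactions shown: taken from left to right as drawn, either one is a retro-Diels-Alder loss of dinitrogen from a 3,6-dihydropyridazine to a diene.

One group separates the two structures: the 4-acetylphenyl member carries a 4-acetylphenyl group on C5, and the 3-furyl member carries a 3-furyl group on that carbon. On the left-hand side of each reaction stands one molecule, a six-membered ring of C5, C4, C6, C9, N2 and N1. On the right-hand side stand two molecules: an open-chain diene running C5, C4, C6, C9, and dinitrogen. The changes are the same in both members. C5-N1 breaks and C9-N2 breaks, so the ring is gone and the two nitrogens stand as a separate molecule. C5-C4 rises to a double bond, C6-C9 rises to a double bond, and C4-C6 drops to a single bond. N2-N1 rises to a triple bond. The changed group sits directly on C5, an atom whose bonds change, on both sides: on the left C5 is the ring carbon bonded to N1, and on the right it is the diene end opposite the methylene end C9. In the 4-acetylphenyl group the acetyl stands on the ring carbon opposite the one bonded to C5. In the 3-furyl group one carbon stands between the ring oxygen and the carbon bonded to C5.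

The four numbers rest on the structures optimised at B3LYP-D3(BJ)/def2-SVP; lower means further towards the negative; at 1.0 kcal/mol or less apart, two reaction energies are too close to call; right-hand side less left-hand side, taken between the separate, relaxed molecules of the two sides: that is either member's reaction energy; what is compared throughout is the electronic reaction energy in the gas phase.

The 4-acetylphenyl member has a reaction energy of -35.1 kcal/mol at B3LYP-D3(BJ)/def2-SVP, the 3-furyl member one of -36.5 kcal/mol, so that the 3-furyl member lies 1.4 kcal/mol lower.

For the reaction energy at B3LYP-D3(BJ)/def2-TZVP the calculation returns -41.4 kcal/mol for the 4-acetylphenyl member and -42.6 kcal/mol for the 3-furyl member: the 3-furyl member is lower in reaction energy by 1.2 kcal/mol.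

Subtracting the 4-acetylphenyl member's reaction energy from the 3-furyl member's gives the energy of a formal exchange: the 3-furyl member's reaction forwards, the 4-acetylphenyl member's backwards.

The 4-acetylphenyl member's reaction energy shifts by -6.3 kcal/mol between B3LYP-D3(BJ)/def2-SVP and B3LYP-D3(BJ)/def2-TZVP; the 3-furyl member's shifts by -6.1 kcal/mol; that takes the difference from -1.4 kcal/mol to -1.2 kcal/mol: a change of 0.2 kcal/mol.

From 253 reactions of this class 315 pairs were formed and counted: this change of level shifts a reaction energy by 6.1 kcal/mol and the difference within a pair by 0.3 kcal/mol, median sizes; in eight pairs out of ten the difference changes by at most 0.7 kcal/mol; of 240 pairs with a lower member at B3LYP-D3(BJ)/def2-SVP, that member is still the lower at B3LYP-D3(BJ)/def2-TZVP in 224, the other one in none, and the call is too close in 16; the pairs counted for the class include this pair.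

If a further pair from the class is to be judged, estimate the difference at B3LYP-D3(BJ)/def2-TZVP by the one at B3LYP-D3(BJ)/def2-SVP; eight times out of ten the two lie within 0.7 kcal/mol; of the 240 ranked pairs the ranking survives in 224; single reaction energies are shifted at least twice as much, 6.1 kcal/mol against 0.3 kcal/mol in the median; whether either level is right in itself, these counts do not say.

Carried over unchanged, this pair's difference would be off by 0.2 kcal/mol, within the 0.7 kcal/mol allowed; and the 3-furyl member keeps the lower reaction energy from B3LYP-D3(BJ)/def2-SVP to B3LYP-D3(BJ)/def2-TZVP.

How often such an estimate holds was counted on some computed cases of the class; for further cases it may hold less often.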